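The bonds that have to be made and broken stand in the labelled reaction `CO[C:7]1=[CH:3][C:6](=O)[C@@H:8]1C(F)(F)F>>CO/[C:7]([CH:3]=[C:6]=O)=[CH:8]/C(F)(F)F`. C6-C8 breaks. C6-C3 rises to a double bond, C7-C8 rises to a double bond, and C3-C7 drops to a single bond. No pair of atoms that is unbonded in the reactant ends up bonded in the product, so a ring opens and nothing closes.

The reactant `CO[C:7]1=[CH:3][C:6](=O)[C@@H:8]1C(F)(F)F` is a cyclobutenone, a four-membered ring of C3, C6, C7 and C8. C6 is the carbonyl carbon. C7 bears the methoxy group and is joined to C3, which bears one hydrogen, by the ring double bond. C8 bears the trifluoromethyl group and one hydrogen, and it is the one ring atom that carries no double bond and the one stereocentre of the molecule. All four bonds of the ring appear in the list of changes, so every ring bond differs between the two ends of the step.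

The product `CO/[C:7]([CH:3]=[C:6]=O)=[CH:8]/C(F)(F)F` is an open chain running C6, C3, C7, C8, with double, single and double bonds in that sequence. C6 ends with two neighbours, the oxygen and C3, and a double bond to each, which makes it the central carbon of a ketene. C8 ends with three neighbours, and its stereocentre is gone. As drawn, the methoxy group and the trifluoromethyl group stand on opposite sides of C7-C8.

The opening of the ring passes through one saddle point, and the question is how high it lies.

Each number in a solvent rests on single points at the gas-phase geometries, in electronic energy at B3LYP-D3(BJ)/def2-SVP, and is set against the gas phase; the barrier is counted from the minimum at the reactant end of the path; up to 0.5 kcal/mol counts as about the same. The calculation finds for this ring opening a barrier of 23.8 kcal/mol in the gas phase. In acetonitrile the conductor-like model raises the barrier by 1.4 kcal/mol and SMD raises it by 1.4 kcal/mol. In toluene the conductor-like model raises the barrier by 0.8 kcal/mol and SMD raises it by 1.0 kcal/mol. Of the two solvents in the conductor-like model, acetonitrile gives the higher barrier, by 0.6 kcal/mol. Charges are IAO charges. The labelled atoms are the carbons of the drawn reactant ring, C3, C6, C7 and C8, and at them C6-C8 breaks, C6-C3 rises to a double bond, C7-C8 rises to a double bond and C3-C7 drops to a single bond. The labelled atoms bear 0.25 e more charge, whatever its sign, at the transition state than at the reactant end of the path. In every 100 steps computed alike whose labelled atoms bear over 0.10 e more charge, signs aside, at the transition state, acetonitrile in the conductor-like model lowers the barrier in 64, raises it in 16 and leaves it about the same in 20: this step belongs to the 16 with the higher barrier; in SMD acetonitrile raises this step's barrier.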